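The bonds to track in `O=[C:3]1[CH:4]=[C:9](Cl)[C@@H:7]1c1ccncc1>>O=[C:3]=[CH:4]/[C:9](Cl)=[CH:7]\c1ccncc1` are C3-C7, C3-C4, C9-C7 and C4-C9. C3-C7 breaks, and no bond in this step joins two atoms that were unbonded. C3-C4 rises to a double bond, C9-C7 rises to a double bond, and C4-C9 drops to a single bond. So: one break, plus a reshuffle of the double bonds along the chain of carbons.

Now walk round the reactant, `O=[C:3]1[CH:4]=[C:9](Cl)[C@@H:7]1c1ccncc1`, so I can redraw it from memory. It is a four-membered ring made entirely of carbon. C3 is the ring carbonyl carbon, C4 carries one hydrogen, C9 carries the chlorine, and C7 carries one hydrogen and a pyridine ring, attached through the carbon opposite the ring nitrogen. C4 and C9 share the ring's double bond. C7 is the one stereocentre. Going round, C3 leads to C4, then C9, then C7, and back to C3, so the bond that breaks lies opposite the ring's double bond and joins the carbonyl carbon to the stereocentre.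

The product, `O=[C:3]=[CH:4]/[C:9](Cl)=[CH:7]\c1ccncc1`, is an open chain. C3 now has two neighbours, the oxygen and C4, with a double bond to each: a ketene. C4 and C9 are joined by a single bond, and C9 and C7 by a double bond. The chlorine stays on C9 and the pyridine ring stays on C7. C7 has lost its stereocentre, and the drawing puts the pyridine ring cis to C4 across C9-C7. No atom leaves, so this is an isomerisation.

How high is the pass for this one step?

Each number in a solvent rests on single points at the gas-phase geometries, in electronic energy at B3LYP-D3(BJ)/def2-SVP, and is set against the gas phase; the barrier is counted from the minimum at the reactant end of the path; up to 0.5 kcal/mol counts as about the same. For opening this ring, the calculation finds a barrier of 21.9 kcal/mol in the gas phase. The conductor-like model raises the barrier by 1.1 kcal/mol in acetonitrile and raises it by 0.6 kcal/mol in toluene. SMD raises the barrier by 1.3 kcal/mol in acetonitrile and raises it by 1.0 kcal/mol in toluene. The conductor-like model and SMD lie within 0.5 kcal/mol of each other in the barrier, for each solvent. Charges are IAO charges. The labelled atoms are the ring carbons of the reactant as drawn, C3, C4, C9 and C7, and at them C3-C7 breaks, C3-C4 and C9-C7 rise to double bonds, and C4-C9 drops to a single bond. The labelled atoms bear 0.23 e more charge, whatever its sign, at the transition state than at the reactant end of the path. In every 100 steps computed alike whose labelled atoms bear over 0.10 e more charge, signs aside, at the transition state, acetonitrile in the conductor-like model lowers the barrier in 64, raises it in 16 and leaves it about the same in 20: this step belongs to the 16 with the higher barrier; in SMD acetonitrile raises this step's barrier.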